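The groups on and next to the reacting atoms can be read straight from the drawing of the step, `FC(F)(F)c1cccc([C:9]#[N+:7][O-:2])c1.C[C:5](F)=[CH2:8]>>C[C@@:5]1(F)[O:2][N:7]=[C:9](c2cccc(C(F)(F)F)c2)[CH2:8]1`. The step drawn here, read from left to right, is a 1,3-dipolar cycloaddition of a nitrile oxide to an alkene. The nitrile oxide, `[O-:2][N+:7]#[C:9]c1cccc(C(F)(F)F)c1`, has its reacting chain on a benzene ring: C9 is bonded to the ring, a triple bond joins C9 to N7, and N7 holds O2. As drawn, N7 carries a formal positive charge and O2 a formal negative charge. A trifluoromethyl group sits on the same benzene ring, meta to C9, with one ring carbon between its point of attachment and that of C9. The alkene, `[CH2:8]=[C:5](C)F`, has two different ends. C5 bears a fluorine atom and a methyl group and has no hydrogen, while C8 is a methylene end with two hydrogens and no other substituent. In this step two new bonds form. C9-C8 forms, joining the carbon of the nitrile oxide to the methylene end of the alkene. O2-C5 forms, joining the oxygen of the nitrile oxide to the carbon that bears fluorine. C9-N7 drops to a double bond, and C8-C5 drops to a single bond. At the saddle point the reacting atoms form a ring of five atoms. New in the product is a five-membered ring in which oxygen and nitrogen are neighbours and neither carries a formal charge. C9 keeps the benzene ring with its trifluoromethyl group, and C5 now bears fluorine, methyl, O2 and C8, drawn as one configuration. Electronic energies in the gas phase, barriers from the separated molecules; both levels on geometries from B3LYP-D3(BJ)/def2-SVP. At B3LYP-D3(BJ)/def2-SVP this step's barrier is 9.1 kcal/mol, at ωB97M-V/def2-TZVP 14.1 kcal/mol: a move by +5.0 kcal/mol. The 1,455 steps of its class computed alike show +4.9 kcal/mol in the median for that change, eight of ten between +3.8 kcal/mol and +5.7 kcal/mol: this step lies inside that span. Add the class's median to a barrier at B3LYP-D3(BJ)/def2-SVP: in eight of ten or more of these steps the sum lay within 1.1 kcal/mol of the barrier at ωB97M-V/def2-TZVP; on a next step of the class allow for as much. This step's own sum, 14.0 kcal/mol, misses its barrier at ωB97M-V/def2-TZVP by 0.1 kcal/mol: within the allowance; with nothing added the two barriers lie 5.0 kcal/mol apart; this step is one of the 1,455 steps counted.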